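`CCC(=O)[C@@:8]1(CC)[CH2:1][C:7](=O)[O:3]1>>CCC(=O)[C:8](CC)=[O:3].O=[C:7]=[CH2:1]`

`CC[C@@:8]1(c2ccccc2OC)[CH2:1][C:7](=O)[O:3]1>>CC[C:8](c1ccccc1OC)=[O:3].O=[C:7]=[CH2:1]`

The two reactions drawn here belong to one class: read from left to right, each is a [2+2] cycloreversion of a beta-lactone to a ketene and a carbonyl compound.

The single change between the two structures is the group on C8: a propanoyl group in the propanoyl member, a 2-methoxyphenyl group in the 2-methoxyphenyl member. The propanoyl group is bonded to C8 through its carbonyl carbon, whose other substituent is an ethyl group. The 2-methoxyphenyl group is bonded to C8 through a carbon of its benzene ring, and the methoxy group stands on the adjacent ring carbon. An ethyl group on C8 is common to both members. Each reactant is a beta-lactone, a ring of four atoms with one ring oxygen and a carbonyl group in the ring. Going round the ring, the quaternary carbon C8 is joined to the methylene carbon C1, C1 to the carbonyl carbon C7, C7 to the ring oxygen O3, and O3 back to C8. In both reactions C1-C8 breaks and O3-C7 breaks. C1-C7 rises to a double bond, and C8-O3 rises to a double bond. C8 is a reacting atom, and the changed group stands directly on it, outside the ring. The products are ketene, which holds C1 and C7, and a carbonyl compound built on C8 and O3. That carbonyl compound is a diketone with two adjacent carbonyl groups in the propanoyl member and an ethyl aryl ketone in the 2-methoxyphenyl member.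

No lower barrier is named where the two lie within 1.0 kcal/mol; a barrier means, for both members, the height above the reactant at its lowest located minimum; both kinds of energy are computed on one set of geometries, optimised at B3LYP-D3(BJ)/def2-SVP, with the harmonic frequencies from there; the level and the medium stay the same throughout: B3LYP-D3(BJ)/def2-SVP, in the gas phase; the zero-point-corrected energy is the electronic energy plus the zero-point energy of the harmonic vibrations.

The propanoyl member's barrier stands at 52.6 kcal/mol and the 2-methoxyphenyl member's at 48.5 kcal/mol in electronic energy, a gap of 4.1 kcal/mol with the 2-methoxyphenyl member as the lower.

In the zero-point-corrected energy, the propanoyl member has a barrier of 49.8 kcal/mol and the 2-methoxyphenyl member one of 46.3 kcal/mol; the 2-methoxyphenyl member's is the lower by 3.5 kcal/mol.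

With the change of the kind of energy the propanoyl member's barrier moves by -2.8 kcal/mol and the 2-methoxyphenyl member's by -2.2 kcal/mol; the gap, the 2-methoxyphenyl member's barrier less the propanoyl member's, goes from -4.1 kcal/mol to -3.5 kcal/mol: a move of 0.6 kcal/mol.

With 170 pairs of 138 reactions of this class counted, a gap moves by 0.2 kcal/mol in the median where a barrier moves by 3.0 kcal/mol (sizes alone), and by 0.5 kcal/mol or less in eight pairs of ten; the order that is called in electronic energy, in 129 pairs, stands in the zero-point-corrected energy in 124, is turned round in none and is too close to call in 5; this pair is one of those counted.

Where a further pair of the class comes in, the gap in electronic energy carries over to the zero-point-corrected energy as it is, within 0.5 kcal/mol in eight cases of ten; the barriers themselves move at least twice as far: 3.0 kcal/mol in the median against 0.2 kcal/mol; these numbers leave aside how near the harmonic treatment comes to the truth.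

The gap of this pair moves by 0.6 kcal/mol, which lies beyond the 0.5 kcal/mol that covers eight cases of ten; the pair's order holds: the 2-methoxyphenyl member has the lower barrier in electronic energy and in the zero-point-corrected energy.

How often such an estimate holds was counted on some computed cases of the class; for further cases it may hold less often.

Outside that comparison, on the same geometries, the more reliable ωB97M-V/def2-TZVP gives electronic barriers of 58.2 kcal/mol for the propanoyl member and 56.2 kcal/mol for the 2-methoxyphenyl member.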